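On the board we have the reaction as drawn: `[O:4]=[CH2:6].C=[CH:9][N:8]=O>>C=[CH:9][CH2:6][O:4][N:8]=O`. Among the carbonyl group and the nitroso group, whose atom becomes more positive by the greatest amount on the way to the transition state?

Formaldehyde meets a vinyl group that bears a nitroso group, and the product is an allyl nitrite. Two bonds form, C6-C9 and O4-N8, and one bond breaks, C9-N8. We see the carbonyl unit slip in between the vinyl carbon and the nitroso nitrogen, and the reacting atoms make a ring of four at the transition state. For the starting point of our reading, the reactant end of the path is one complex in which the two partners lie side by side.

The IAO charges on the labelled atoms, at B3LYP-D3(BJ)/def2-SVP, in e, each at the reactant end of the path, at the transition state and at the product end: C9 -0.06, -0.15, -0.14; N8 0.06, 0.25, 0.25; O4 -0.36, -0.43, -0.25; C6 0.14, 0.06, -0.07. For the nitroso nitrogen, which sits between the vinyl carbon and its own terminal oxygen, the calculation finds that on the way to the transition state N8 has become more positive by 0.19 e: the largest such shift among the labelled atoms. Taken together, the labelled atoms bear more charge, whatever its sign, at the transition state than at either end of the path.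

Bond by bond, the Wiberg order (IAO basis, at B3LYP-D3(BJ)/def2-SVP) at the reactant end of the path, the transition state, the product end: C6-C9 0.00, 0.52, 1.02; O4-N8 0.00, 0.36, 1.08; C9-N8 1.11, 0.51, 0.01; C6-O4 1.98, 1.37, 0.93. C9-N8 is the link from the vinyl carbon to the nitroso nitrogen, and O4-N8 joins the carbonyl oxygen to that same nitrogen; we read that of the bonds that form or break, C9-N8, which breaks, has come furthest at the transition state, 54% of its change in bond order, and O4-N8, which forms, least, 33%. Over the bonds that form or break (C6-C9, O4-N8 and C9-N8), and not over those that only change their order, the synchronicity at the transition state comes to 0.86; at 1 all of them would have gone through the same share of their change in bond order. Added up over the changing bonds that end at one atom, the Wiberg orders at the reactant end of the path, at the transition state and at the product end come to: N8 (O4-N8 and C9-N8): 1.11, 0.87, 1.09, lowest at the transition state.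

For the passage of the carbonyl group into the allyl nitrite we close with the computed height, a barrier of 48.5 kcal/mol in electronic energy above the separated molecules at ωB97M-V/def2-TZVP//B3LYP-D3(BJ)/def2-SVP in the gas phase.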